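`N[C:6](N)=[N:8][CH2:1][CH:5]=O`

Two amino groups sit on C6, and N8 is joined to C6 by a double bond. N8 also bears the methylene carbon C1, and C1 carries the aldehyde carbon C5 with its oxygen and its hydrogen. Read as a single step, the reaction is `N[C:6](N)=[N:8][CH2:1][CH:5]=O>>N[C:6](N)([N:8]=[CH2:1])[CH:5]=O`. What is called its class here: steps of two public data sets, computed anew, whose bonds form, break and change in order between the same elements and in the same pattern as this one's.

What is the starting molecule? It is an open-chain guanidine with C6 as its central carbon, bound to three nitrogens. Each amino group has two hydrogens, and N8 has none. The substituent on N8 is a chain of two carbons that ends in the aldehyde: C1 has two hydrogens, and C5 has one hydrogen and a double bond to oxygen. Neither side of the reaction carries a formal charge.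

Which bonds change? C1-C5 breaks and C6-C5 forms, so the aldehyde carbon leaves C1 and is bound to C6 in the product. C1-N8 rises to a double bond. C6-N8 drops to a single bond. The four atoms involved are C1, N8, C6 and C5, and at the saddle point these reacting atoms form a ring of four atoms.

What is new in the product? N8 now ends in a methylene group, with C1 bound to nothing but N8 and its two hydrogens. C6 now has four single bonds, and the aldehyde group is one of its substituents.

What stays untouched? The two amino groups and the carbon-oxygen double bond stand unchanged on both sides.

Both barriers are electronic energies in the gas phase, counted from the minimum at the reactant end of the path, on geometries from B3LYP-D3(BJ)/def2-SVP.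

At B3LYP/def2-SVP this step's barrier is 80.3 kcal/mol, at B3LYP-D3(BJ)/def2-SVP 79.4 kcal/mol: a move by -0.9 kcal/mol. Its class, 135 steps computed alike, has a median of -0.6 kcal/mol for that change, with eight of ten from -1.4 kcal/mol to +0.3 kcal/mol: this step lies inside that span. In eight of ten or more of these steps the class's median, added to the barrier at B3LYP/def2-SVP, gave the barrier at B3LYP-D3(BJ)/def2-SVP to within 0.9 kcal/mol: on a next step of the class computed alike allow for that much. For this step too the sum came within the allowance: 79.7 kcal/mol, 0.3 kcal/mol from its barrier at B3LYP-D3(BJ)/def2-SVP; taken as it is, the barrier at B3LYP/def2-SVP misses that at B3LYP-D3(BJ)/def2-SVP by 0.9 kcal/mol; this step is itself among the 135 steps counted.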